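The groups on the reacting atoms can be read from the drawn reaction: `CCS[C:5]([N-:2][N+:4]#[C:7]C)=[O:1]>>CCS[c:5]1[n:2][n:4][c:7](C)[o:1]1`. The step drawn here, read from left to right, is a ring closure of an N-acyl nitrile imine to a 1,3,4-oxadiazole. In the reactant, C5 is a carbonyl carbon: it carries O1 through a double bond, an ethylthio group through its sulfur atom, and N2 through a single bond. N2 bears a formal negative charge and is bonded to N4, which bears a formal positive charge. N4 is joined to C7 by a triple bond, and C7 carries a methyl group. The reactant is a neutral molecule with two opposite formal charges on two bonded nitrogen atoms. The atoms O1, C5, N2, N4 and C7 form an open chain in that order, with O1 at one end and C7 at the other, and none of the five carries hydrogen. The ethyl group on sulfur and the methyl group on C7 lie outside this chain. One molecule takes part, and the product holds the same atoms as the reactant: the two are isomers. The step joins the two ends of the chain. C7-O1 forms, and it is the one new bond; no bond breaks. Three bonds change order, with the product written in alternating double and single bonds: N2-C5 rises to a double bond, C7-N4 drops to a double bond, and C5-O1 drops to a single bond. The new ring in `CCS[c:5]1[n:2][n:4][c:7](C)[o:1]1` has five members and is closed through O1; it carries the ethylthio group on C5 and the methyl group on C7, and none of its atoms bears a formal charge. B3LYP-D3(BJ)/def2-SVP, gas phase, for energies, geometries and harmonic frequencies alike; in this class one molecule passes through the saddle point, and both barriers count from the reactant at its lowest located minimum. The energy that vibrations keep at absolute zero, the zero-point energy, differs between starting point and saddle point: that difference is added. The barrier goes from 9.6 kcal/mol in electronic energy to 9.1 kcal/mol with zero-point energy: by -0.5 kcal/mol. In the 97 reactions counted for this class the median correction is -0.4 kcal/mol, four in five from -0.5 kcal/mol to -0.3 kcal/mol. Among these reactions a correction of -0.4 kcal/mol brought the electronic barrier to the one with zero-point energy, within a margin of 0.1 kcal/mol, in at least four cases in five. For this reaction the median correction gives 9.2 kcal/mol, the computed barrier 9.1 kcal/mol: a gap of 0.1 kcal/mol, inside the margin.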